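`C[C:10](=[O:3])[C:4](c1ccccn1)=[C:2]=[O:5].CO[C:8]#[CH:9]>>CO[c:8]1[c:2](=[O:5])[c:4](-c2ccccn2)[c:10](C)[o:3][cH:9]1`

`C[C:10](=[O:3])[C:4](c1cccnc1)=[C:2]=[O:5].CO[C:8]#[CH:9]>>CO[c:8]1[c:2](=[O:5])[c:4](-c2cccnc2)[c:10](C)[o:3][cH:9]1`

One class holds both reactions shown: taken from left to right as drawn, either one is a [4+2] cycloaddition of an alpha-oxoketene with an alkyne to a 4H-pyran-4-one.

The 2-pyridyl member and the 3-pyridyl member share the alkyne on the left-hand side and the labelled atoms that react. That alkyne carries a methoxy group on C8 and a hydrogen on C9. Its partner on the left-hand side is, in each member, a molecule in which C4 bears the ketene unit, with C2 between C4 and O5, and an acetyl group, whose carbonyl carbon C10 holds O3 and a methyl group. The right-hand side of each member is one molecule, with a six-membered ring that contains one oxygen atom. Its ring atoms, in sequence, are O3, C9, C8, C2, C4 and C10. Two bonds form: O3-C9 and C2-C8. No bond between two atoms is lost outright. O3-C10 drops to a single bond. C4-C2 drops to a single bond. C9-C8 drops from a triple to a double bond. C10-C4 rises to a double bond.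

The one group that is changed is the pyridyl ring on C4. C4 is an atom whose bonds change, and the pyridyl ring stands on it on both sides of each reaction, attached through a ring carbon. In the 2-pyridyl member, the ring nitrogen is bonded directly to that ring carbon. In the 3-pyridyl member, one ring carbon stands between them. The ring nitrogen lies two bonds from C4 in the 2-pyridyl member and three bonds from C4 in the 3-pyridyl member.

The four numbers rest on the structures optimised at B3LYP-D3(BJ)/def2-SVP, on which the harmonic frequencies are computed at the same level; one definition serves both members: right-hand side less left-hand side, taken between the separate, relaxed molecules of the two sides; a difference of 1.0 kcal/mol or less is too close to call; above that, the lower reaction energy is the more negative or less positive one; the four reaction energies are computed at B3LYP-D3(BJ)/def2-SVP for the gas phase; in the zero-point-corrected energy each molecule's electronic energy is raised by the zero-point energy of its harmonic vibrations.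

Taken in electronic energy, the reaction energy is -64.6 kcal/mol in the 2-pyridyl member's case and -68.1 kcal/mol in the 3-pyridyl member's; the difference comes to 3.5 kcal/mol, and the lower value belongs to the 3-pyridyl member.

The reaction energies in the zero-point-corrected energy are -59.1 kcal/mol (the 2-pyridyl member) and -62.5 kcal/mol (the 3-pyridyl member); the two differ by 3.4 kcal/mol, with the 3-pyridyl member the lower.

The difference, the 3-pyridyl member's reaction energy less the 2-pyridyl member's, is itself a reaction energy: that of a formal exchange, the 3-pyridyl member's reaction run forwards and the 2-pyridyl member's run backwards.

On going from electronic energy to the zero-point-corrected energy the reaction energy of the 2-pyridyl member shifts by +5.5 kcal/mol, the one of the 3-pyridyl member by +5.6 kcal/mol; the difference was -3.5 kcal/mol and becomes -3.4 kcal/mol: a change of 0.1 kcal/mol.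

For 333 pairs from 229 reactions of the class, one reaction energy shifts by 5.6 kcal/mol and a pair's difference by 0.1 kcal/mol (median sizes); in eight pairs out of ten the difference changes by 0.3 kcal/mol at most; of 217 pairs with a lower member in electronic energy, that member is still the lower in the zero-point-corrected energy in 214, the other one in none, and the call is too close in 3; this pair is part of that count.

In the case of one more pair from this class, estimate the difference in the zero-point-corrected energy by the one in electronic energy; eight times out of ten the two lie within 0.3 kcal/mol; in 214 of the 217 ranked pairs the lower member stays the same; single reaction energies are shifted at least twice as much, 5.6 kcal/mol against 0.1 kcal/mol in the median; whether the harmonic treatment is right in itself, these counts do not say.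

In this pair the difference changes by 0.1 kcal/mol, within the rule's 0.3 kcal/mol; the 3-pyridyl member stays the lower member, in electronic energy and in the zero-point-corrected energy.

How often such an estimate holds was counted on some computed cases of the class; for further cases it may hold less often.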